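What does this ring ketone do when its carbonyl group leaves, and how high is the climb on the way?

Good question, and the drawing can take us a good part of the way. Look at the reactant, `CC(=O)[C:4]1=[CH:3][C@H:5](C)[C:7](=[O:1])[CH2:2]1`. It holds a five-membered ring with a carbonyl group in it. The carbonyl carbon is C7, bonded to O1, to C5 and to C2. C5 carries a methyl group, and C2 is a methylene. C4 bears an acetyl group and is double-bonded to C3.

Now the whole step as drawn: `CC(=O)[C:4]1=[CH:3][C@H:5](C)[C:7](=[O:1])[CH2:2]1>>CC(=O)[C:4](/[CH:3]=[CH:5]/C)=[CH2:2].[C-:7]#[O+:1]`.

As drawn, from left to right, this step is a cheletropic loss of carbon monoxide from a cyclic ketone to a diene.

Two bonds break, C5-C7 and C2-C7, and C7 leaves with O1 as carbon monoxide. In the drawing C3-C4 drops to a single bond, C5-C3 rises to a double bond, C4-C2 rises to a double bond, and C7-O1 rises to a triple bond.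

From the structures one would expect the two breaking bonds to behave differently. The forecaster expected C5-C7 to run ahead of C2-C7 because C5 bears the methyl group and should better accommodate the loosening of its bond. It expected C2-C7 to go on in the same smooth descent, in one stage. The forecaster reasoned that breaking two carbon-carbon bonds would keep the barrier high, since the diene and the triple bond of carbon monoxide would repay only part of that cost. Both bonds should need to stretch before that gain appears, so the transition state should lie midway along the path.

Now let us walk the path from the reactant end. Unless something else is named, an energy here is an electronic energy at B3LYP-D3(BJ)/def2-SVP in the gas phase, and a barrier is counted from the minimum at the reactant end of the path. Bond orders are Wiberg bond orders in the IAO basis and charges are IAO charges.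

The bonds to watch are C5-C7 and C2-C7: at 25% of the stretch of the path in which the bonds change the electronic energy at B3LYP-D3(BJ)/def2-SVP in the gas phase is 31.7 kcal/mol above the minimum at the reactant end of the path, with C5-C7 at 1.92 Å (bond order 0.69), C2-C7 at 1.60 Å (0.90).

Where does the transition state lie? The transition state lies at 56% of the stretch of the path in which the bonds change. The blind forecast that the transition state would be central holds: judged by how far the bond changes have come at the transition state, 59% on average (under 40% early, over 60% late), the transition state is central; the per cent of the stretch says where it lies on the way, which is another measure.

Do the two bonds change together or one after the other? The blind forecast that C5-C7 would change before C2-C7 along the path has the numbers leaning for it: they put C5-C7 ahead, though not by enough on every measure for a firm call. The forecast that the path would run in one stage holds: along the path the bonds change in one stage.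

How high is the barrier? The calculation gives a 51.9 kcal/mol barrier in electronic energy above the minimum at the reactant end of the path at ωB97M-V/def2-TZVP//B3LYP-D3(BJ)/def2-SVP in the gas phase. Beside it stands a 49.2 kcal/mol barrier in electronic energy above the minimum at the reactant end of the path at B3LYP-D3(BJ)/def2-SVP in the gas phase. The blind forecast of 45.0 kcal/mol for the barrier in electronic energy above the minimum at the reactant end of the path at B3LYP-D3(BJ)/def2-SVP in the gas phase came out 4.2 kcal/mol too low.

Beyond the transition state, look again at C5-C7 and C2-C7: at 98% of the stretch of the path in which the bonds change the electronic energy at B3LYP-D3(BJ)/def2-SVP in the gas phase is 34.4 kcal/mol above the minimum at the reactant end of the path, with C5-C7 at 2.68 Å (bond order 0.05), C2-C7 at 2.63 Å (0.06).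

At 98% of that stretch the path is not yet at its end: the energy there lies 7.8 kcal/mol above the minimum at the product end of the path. The step has a reaction energy in electronic energy between the minima at the two ends of the path at B3LYP-D3(BJ)/def2-SVP in the gas phase that comes to 26.6 kcal/mol.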